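What did the forecaster have to work with? It had the structures, the list of bonds that change, the level and the medium, and it had no number from the calculation. The drawing is this: `O=[c:2]1[o:7][n:8][c:6](-[c:3]2ccc(-c3ccncc3)s2)[o:5]1>>O=[C:2]=[O:7].c1cc(-c2cc[c:3]([N:8]=[C:6]=[O:5])s2)ccn1`.

As drawn, from left to right, this step is a loss of carbon dioxide from a dioxazolone to an isocyanate (the Lossen type).

What can be read off that drawing? The reactant holds a five-membered ring. Its atoms are C2, O7, N8, C6 and O5. C2 carries a carbonyl oxygen. C6 carries C3 of a thiophene ring, and that thiophene bears a pyridine ring. On the product side C3 is bonded to N8, and N8, C6 and O5 make up the isocyanate. C2, O7 and the former carbonyl oxygen leave as carbon dioxide. C3-N8 forms, while C3-C6, N8-O7 and C2-O5 break. The drawing stops there: it holds no energy and no distance at the saddle point.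

The rest was inference. The forecaster judged N8-O7 to be the weakest link, a nitrogen-oxygen single bond in a ring beside a carbonyl. It expected that bond to be stretched a long way at the saddle point. The forecaster reasoned that the loosening of N8-O7 would let the oxygen-carbon-oxygen unit relax toward carbon dioxide. C2-O5 was expected to be clearly lengthened as a result. The forecaster reasoned that the loss of carbon dioxide would be strongly exergonic and that the saddle point would not sit far along in energy. The stretch of N8-O7 was thought to pull the other way, and the forecaster concluded that the transition state would be central. The forecaster reasoned that dioxazolones would need sustained heating to fragment. It also reasoned that the thienyl group would migrate well and would bring the barrier down a little.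

Each of these claims needs a number, and the height of the climb comes first. Energies are given in free energy (low modes after Grimme, 1 M) at PBE0-D3(BJ)/def2-TZVP//B3LYP-D3(BJ)/def2-SVP in the gas phase and a barrier is counted from the reactant at its lowest located minimum, unless something else is named. The calculation gives a 41.9 kcal/mol barrier at PBE0-D3(BJ)/def2-TZVP//B3LYP-D3(BJ)/def2-SVP in the gas phase, in free energy (low modes after Grimme, 1 M), above the reactant at its lowest located minimum. The blind forecast of 29.0 kcal/mol for the barrier in free energy (low modes after Grimme, 1 M) above the reactant at its lowest located minimum at PBE0-D3(BJ)/def2-TZVP//B3LYP-D3(BJ)/def2-SVP in the gas phase lies 12.9 kcal/mol under the calculated value.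

And where do the products end up? Between the two sides stands a -47.6 kcal/mol reaction energy at PBE0-D3(BJ)/def2-TZVP//B3LYP-D3(BJ)/def2-SVP in the gas phase, in free energy (low modes after Grimme, 1 M), between the separate, relaxed molecules of the two sides.

What does the saddle point look like? Take the nitrogen-oxygen bond of the ring. The reactant has N8-O7 measuring 1.41 Å at the reactant end of the path, and the optimised saddle point has N8-O7 measuring 1.93 Å at the transition state. The forecast of 1.98 Å for N8-O7 is 0.05 Å longer than the calculated value and counts as a hit.

The carbon-oxygen bond of the ring is next. The reactant has C2-O5 measuring 1.39 Å at the reactant end of the path, and the saddle point has C2-O5 measuring 2.07 Å at the transition state. The forecast of 1.72 Å for C2-O5 is 0.35 Å shorter than the calculated value.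

What of the carbon that has to move? The reactant has C3-C6 measuring 1.44 Å at the reactant end of the path, and the saddle point has C3-C6 measuring 1.50 Å at the transition state. The new contact shows C3-N8 measuring 2.12 Å, and the path ends with C3-N8 measuring 1.36 Å at the product end of the path.

Does the path pause anywhere between its ends? The path has a single stage.

How far has each bond come at the saddle point? Distances between different pairs of atoms are hard to weigh against one another, and bond orders put them on one scale. The bond orders are of Wiberg's kind, in the IAO basis and the charges are IAO charges, at B3LYP-D3(BJ)/def2-SVP. The two ring bonds that break show a bond order of 0.35 for N8-O7 at the transition state and a bond order of 0.23 for C2-O5. The two carbon-oxygen links that stay show a bond order of 1.48 for C6-O5 and a bond order of 1.65 for O7-C2.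

What do the two oxygens of those links carry? The calculation has -0.30 e on O5 at the reactant end of the path and -0.46 e on O5 at the transition state. The pair for the other oxygen is -0.21 e on O7 at the reactant end of the path and -0.31 e on O7 at the transition state.

Progress along the path is the last thing to establish. N8-O7 has covered 65% of the way to its product bond order, and C2-O5 has covered 77% of the way to its product bond order. C3-C6 has covered 18% of the way to its product bond order, and C3-N8 has covered 16% of the way to its product bond order. On average the four forming and breaking bonds stand at 44% of their change in bond order, with a synchronicity of 0.59 at the transition state. The blind forecast that the transition state would be central holds: this is a central transition state.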